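Question: for the step below, what barrier does each level of theory give on the same optimised structures, and how far does each stand from the level at which those structures were found?

The step is `CC(=O)/[CH:8]=[N+:6](/C)[O-:4].C/[CH:7]=[CH:9]/CC#N>>CC(=O)[C@H:8]1[N:6](C)[O:4][C@H:7](C)[C@H:9]1CC#N`. C8 carries an acetyl group and a double bond to N6. N6 bears a methyl group and O4, with the formal positive charge on N6 and the formal negative charge on O4. In the other molecule, C7 and C9 share a double bond; C7 carries a methyl group, and C9 a methylene group that leads to the cyano group. Two bonds form, C8-C9 and O4-C7, and a five-membered ring closes in the product. C8-N6 drops to a single bond, and so does C9-C7. The step drawn here, read from left to right, is a 1,3-dipolar cycloaddition of a nitrone to an alkene.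

The saddle point and the minima on both sides were optimised at B3LYP-D3(BJ)/def2-SVP in gas phase. At the saddle point the reacting atoms form a ring of five atoms, and its shape is endo, with the acetyl carbonyl group s-trans to the C8-N6 double bond. How high is the barrier there, and what do single points on the same structures give? Unless something else is named, barriers are counted from the separated molecules and given in electronic energy, in the gas phase, at B3LYP-D3(BJ)/def2-SVP. For the structures as optimised, the calculation has a barrier of 10.6 kcal/mol in electronic energy above the separated molecules at B3LYP-D3(BJ)/def2-SVP in the gas phase.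

The first single point comes to a barrier of 16.0 kcal/mol in electronic energy above the separated molecules at B3LYP-D3(BJ)/def2-TZVP//B3LYP-D3(BJ)/def2-SVP in the gas phase. The second stands at a barrier of 14.7 kcal/mol in electronic energy above the separated molecules at PBE0-D3(BJ)/def2-TZVP//B3LYP-D3(BJ)/def2-SVP in the gas phase. The third brings a barrier of 16.9 kcal/mol in electronic energy above the separated molecules at M06-2X/def2-TZVP//B3LYP-D3(BJ)/def2-SVP in the gas phase. Next comes a barrier of 13.0 kcal/mol in electronic energy above the separated molecules at ωB97X-D/def2-SVP//B3LYP-D3(BJ)/def2-SVP in the gas phase. The series closes with a barrier of 15.7 kcal/mol in electronic energy above the separated molecules at ωB97X-D/6-311+G(d,p)//B3LYP-D3(BJ)/def2-SVP in the gas phase.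

What energy separates the two sides of the step? The optimised structures give a -27.4 kcal/mol reaction energy in electronic energy between the separate, relaxed molecules of the two sides at B3LYP-D3(BJ)/def2-SVP in the gas phase. In the same sequence of single points, the first result is a -19.8 kcal/mol reaction energy in electronic energy between the separate, relaxed molecules of the two sides at B3LYP-D3(BJ)/def2-TZVP//B3LYP-D3(BJ)/def2-SVP in the gas phase. The second is a -28.6 kcal/mol reaction energy in electronic energy between the separate, relaxed molecules of the two sides at PBE0-D3(BJ)/def2-TZVP//B3LYP-D3(BJ)/def2-SVP in the gas phase. The third is a -30.5 kcal/mol reaction energy in electronic energy between the separate, relaxed molecules of the two sides at M06-2X/def2-TZVP//B3LYP-D3(BJ)/def2-SVP in the gas phase. Next comes a -35.3 kcal/mol reaction energy in electronic energy between the separate, relaxed molecules of the two sides at ωB97X-D/def2-SVP//B3LYP-D3(BJ)/def2-SVP in the gas phase. The series closes with a -30.7 kcal/mol reaction energy in electronic energy between the separate, relaxed molecules of the two sides at ωB97X-D/6-311+G(d,p)//B3LYP-D3(BJ)/def2-SVP in the gas phase.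

How far, then, does each single-point barrier stand from the barrier on which the series began? For the first, set against B3LYP-D3(BJ)/def2-SVP, B3LYP-D3(BJ)/def2-TZVP//B3LYP-D3(BJ)/def2-SVP raises the barrier, counted from the separated molecules, by 5.4 kcal/mol; both barriers are in electronic energy in the gas phase. For the second, set against B3LYP-D3(BJ)/def2-SVP, PBE0-D3(BJ)/def2-TZVP//B3LYP-D3(BJ)/def2-SVP raises the barrier, counted from the separated molecules, by 4.1 kcal/mol; both barriers are in electronic energy in the gas phase. For the third, set against B3LYP-D3(BJ)/def2-SVP, M06-2X/def2-TZVP//B3LYP-D3(BJ)/def2-SVP raises the barrier, counted from the separated molecules, by 6.3 kcal/mol; both barriers are in electronic energy in the gas phase. For the fourth, set against B3LYP-D3(BJ)/def2-SVP, ωB97X-D/def2-SVP//B3LYP-D3(BJ)/def2-SVP raises the barrier, counted from the separated molecules, by 2.4 kcal/mol; both barriers are in electronic energy in the gas phase. For the fifth, set against B3LYP-D3(BJ)/def2-SVP, ωB97X-D/6-311+G(d,p)//B3LYP-D3(BJ)/def2-SVP raises the barrier, counted from the separated molecules, by 5.1 kcal/mol; both barriers are in electronic energy in the gas phase.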